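`Fc1ccc([C:3]#[N+:6][O-:1])cc1.C[C:9]#[C:8]C(F)(F)F`

Which bonds have to be made and broken here? C3-C8 and O1-C9 have to be made, and you read both from the reaction as drawn: `Fc1ccc([C:3]#[N+:6][O-:1])cc1.C[C:9]#[C:8]C(F)(F)F>>C[c:9]1[o:1][n:6][c:3](-c2ccc(F)cc2)[c:8]1C(F)(F)F`. The step drawn here, read from left to right, is a 1,3-dipolar cycloaddition of a nitrile oxide to an alkyne.

Take the nitrile oxide `[O-:1][N+:6]#[C:3]c1ccc(F)cc1` now. What does it bring? C3 is joined by a triple bond to N6, N6 bears the positive formal charge, and O1 on N6 bears the negative one. C3 also carries a benzene ring, with a fluorine para to C3. And the partner, `C[C:9]#[C:8]C(F)(F)F`? It is an alkyne, with C8 and C9 as its two triply bonded carbons. C8 bears a trifluoromethyl group and C9 a methyl group.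

And what breaks? No bond is drawn as breaking: C3-N6 drops to a double bond, and C8-C9 drops to a double bond as well. What is new in the product `C[c:9]1[o:1][n:6][c:3](-c2ccc(F)cc2)[c:8]1C(F)(F)F`? You now have a five-membered isoxazole ring, closed by the new bonds C3-C8 and O1-C9, and the formal charges are gone. In that ring C3 bears the fluorinated benzene ring, C8 the trifluoromethyl group and C9 the methyl group.

Counted from the separated molecules: electronic energies, gas phase, geometries from B3LYP-D3(BJ)/def2-SVP throughout. The barrier of this step: 15.0 kcal/mol at B3LYP/def2-SVP; 7.6 kcal/mol at B3LYP-D3(BJ)/def2-SVP; the move, -7.4 kcal/mol. Among the 138 steps of its class computed alike the median move is -6.9 kcal/mol; between -8.5 kcal/mol and -5.2 kcal/mol lie eight of ten: this step lies inside that span. For a next step of this class computed alike, add the class's median to its barrier at B3LYP/def2-SVP and allow 1.7 kcal/mol either way for the barrier at B3LYP-D3(BJ)/def2-SVP: of the steps counted, eight of ten or more bear that out. With nothing added this step's barrier at B3LYP/def2-SVP lies 7.4 kcal/mol from the one at B3LYP-D3(BJ)/def2-SVP; the class's median brings it to 8.1 kcal/mol, which is 0.5 kcal/mol off: within the allowance. This step is itself among the 138 steps counted.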